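Let us put the methyl member on the board and read off the groups on its reacting atoms: `C[C:2](C)=[CH2:5].O=[N+]([O-])c1cccc([C:1](=[O:7])[O:3][OH:6])c1>>C[C:2]1(C)[CH2:5][O:6]1.O=[N+]([O-])c1cccc([C:1]([OH:7])=[O:3])c1`. The alkene carbons are C5 and C2. C5 is a bare methylene end. C2 carries one methyl group in both members and then the group we vary: a methyl group in the methyl member, `C=C(C)C`, and a nitro group in the nitro member, `C=C(C)[N+](=O)[O-]`. The other partner, `O=C(OO)c1cccc([N+](=O)[O-])c1`, appears in both members unchanged.

Now the bonds as drawn. C5-O6 and C2-O6 form, H6-O7 forms, and O6-H6 and O6-O3 break. Meanwhile C2-C5 and C1-O7 drop to single bonds and O3-C1 rises to a double bond. The varied group therefore sits directly on C2, an atom that gains a bond, and next to C5, the other one.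

What does this one change do to the barrier? Which of the two new bonds to O6 responds, the one at the substituted carbon or the one at the methylene end? And what happens at the hydrogen, several atoms away from the varied group?

We take the energy question up now. What follows is electronic energy at ωB97M-V/def2-TZVP on geometries from B3LYP-D3(BJ)/def2-SVP in the gas phase, with each barrier counted from the separated molecules, wherever nothing else is named. In the calculation, going from the methyl member to the nitro member raises the barrier in electronic energy above the separated molecules at ωB97M-V/def2-TZVP//B3LYP-D3(BJ)/def2-SVP in the gas phase by 8.1 kcal/mol, from 18.3 kcal/mol to 26.4 kcal/mol.

Let us go through the two transition states bond by bond. By bond order is meant the Wiberg bond order in the IAO basis, at B3LYP-D3(BJ)/def2-SVP. We begin at the carbon that bears the varied group: C2-O6 at the transition state of the methyl member, 2.18 Å, is longer than that bond at the transition state of the nitro member, 2.13 Å. The methylene end comes next. C5-O6 at the transition state of the methyl member, 2.09 Å, is longer than that bond at the transition state of the nitro member, 1.93 Å, and the share of its change in bond order that C5-O6 has made at the transition state of the methyl member, 33%, is smaller than that at the transition state of the nitro member, 43%. Each member also has its own pair of carbon-oxygen distances to compare. C2-O6 at the transition state of the methyl member, 2.18 Å, is longer than C5-O6, 2.09 Å, and C2-O6 at the transition state of the nitro member, 2.13 Å, is longer than C5-O6, 1.93 Å.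

Then the hydrogen, which has to travel from O6 to O7. H6-O7 at the transition state of the nitro member, 1.57 Å, is shorter than that bond at the transition state of the methyl member, 1.67 Å. How far have its two bonds come? The share of its change in bond order that H6-O7 has made at the transition state of the methyl member, 13%, is smaller than that at the transition state of the nitro member, 24%, and the share of its change in bond order that O6-H6 has made at the transition state of the methyl member, 7%, is smaller than that at the transition state of the nitro member, 15%. We add the breaking peroxide link to the comparison: the two members are about the same in the O6-H6 distance, the O6-O3 distance, the share of its change in bond order that C2-O6 has made and the share of its change in bond order that O6-O3 has made, all at the transition state.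

How do the bonds stand inside each member? At the transition state of the methyl member, C5-O6 is further along than H6-O7, and at the transition state of the methyl member, H6-O7 is less advanced than O6-O3. At the transition state of the nitro member, O6-O3 and C5-O6 are about equally far along, and at the transition state of the nitro member, O6-O3 is further along than H6-O7. On the position along the path, the transition state is early in both members.

Where does the step end? The ring products are `CC1(C)CO1` and `C[C@@]1([N+](=O)[O-])CO1`, each with `O=C(O)c1cccc([N+](=O)[O-])c1` beside it. The reaction energy in electronic energy between the separate, relaxed molecules of the two sides at ωB97M-V/def2-TZVP//B3LYP-D3(BJ)/def2-SVP in the gas phase for the methyl member, -52.7 kcal/mol, is lower than that for the nitro member, -51.1 kcal/mol.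

Does the H6-O7 distance at the transition state go along with the barrier in this pair?

In this pair the lower barrier in electronic energy above the separated molecules at ωB97M-V/def2-TZVP//B3LYP-D3(BJ)/def2-SVP in the gas phase goes with the longer H6-O7 distance at the transition state.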